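Which groups sit on the reacting atoms? In `C[C@@:4]12C(C=O)=[C:7](C)[C@@H:2]([N:9]=[N:1]1)[N:3]=[N:6]2>>C[c:4]1c(C=O)[c:7](C)[cH:2][n:9][n:1]1.[N:3]#[N:6]`, bridgehead C4 carries a methyl group and bridgehead C2 a hydrogen atom. The carbon next to C4 bears a formyl group, and C7, next to C2, bears a methyl group.

The step drawn here, read from left to right, is a retro-Diels-Alder loss of dinitrogen from the bicyclic adduct of an azine and an alkyne.

What is the molecule on the left? It is bicyclic: C4 and C2 are joined by three bridges of two atoms each. One bridge is a carbon-carbon double bond ending at C7, the second is the double bond N9-N1, and the third is the double bond N6-N3.

What stands on the right? There are two molecules. One is `[N:3]#[N:6]`, which holds N3 and N6. The other is `C[c:7]1[cH:2][n:9][n:1][c:4](C)c1C=O`, a six-membered ring in which N1 and N9 are neighbours and which holds C4, C7 and C2 as well.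

Which bonds are gone, and which are new? Two bonds break: C4-N6 and N3-C2. No two atoms are joined on the right that were apart on the left. N6-N3 rises to a triple bond. In the product ring, C4-N1, C2-N9 and C2-C7 gain double-bond character. C4 and C2 each have four bonded neighbours on the left and three on the right.

Both reaction energies are differences between the separate, relaxed molecules of the two sides, product side less reactant side; everything here is at B3LYP-D3(BJ)/def2-SVP in the gas phase, the geometries and harmonic frequencies too; throughout this class one molecule becomes two.

The correction of this step is -2.3 kcal/mol: its reaction energy is -56.2 kcal/mol in electronic energy and -58.5 kcal/mol with zero-point energy.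

The correction is a change in zero-point energy, the energy that every vibration keeps even at absolute zero: two molecules made from one have fewer vibrations together than the one had.

Leaving the class aside and counting all 8,900 computed steps in which one molecule becomes two, none larger than 27 non-hydrogen atoms, the corrections have -3.7 kcal/mol as their median, and four in five of them lie from -5.0 kcal/mol to -2.4 kcal/mol; for any such step of a class not counted here the rule by the count of molecules says: take 3.7 kcal/mol off its electronic reaction energy; margin 1.3 kcal/mol.

For the 54 steps counted in this class alone the correction has a median of -2.4 kcal/mol and spans -2.5 kcal/mol to -2.2 kcal/mol in four cases of five; this step lies inside that range.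

With the class known, take 2.4 kcal/mol off a further step's electronic reaction energy to get the one with zero-point energy, with a margin of 0.2 kcal/mol, that range's farthest reach from its median, which covers at least four in five of the counted steps; a margin here is on the correction alone, not on the reaction energy's own accuracy.

For this step the estimate by the count of molecules is -59.9 kcal/mol, the computed value -58.5 kcal/mol: 1.4 kcal/mol away, outside the count's margin of 1.3 kcal/mol.

The class's rule on this step: -56.2 kcal/mol less 2.4 kcal/mol gives -58.6 kcal/mol, which lies 0.1 kcal/mol from the computed -58.5 kcal/mol, inside the class's margin of 0.2 kcal/mol; of the two the class's rule lands nearer.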